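Here is the step as drawn, `N#CC[N:5]=[N+:6]=[N-:7].C[C:3]#[C:1]c1ccccc1F>>C[c:3]1[n:5](CC#N)[n:6][n:7][c:1]1-c1ccccc1F`, and the bonds to be made are N5-C3 and N7-C1, while neither molecule loses an atom. What do you read off the structures? N5, N6 and N7 form the chain of the azide, and N5 carries the cyanomethyl group. C3 and C1 are joined to each other: C3 carries a methyl group and C1 carries the fluorinated benzene ring. C3-C1 is drawn as a triple bond on the left and as a ring bond on the right. Count the ring in the product: C3, N5, N6, N7 and C1, five atoms, with N6 between N5 and N7. The cyano group and the fluorine are drawn alike on both sides.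

The step drawn here, read from left to right, is a 1,3-dipolar cycloaddition of an azide to an alkyne.

Where does the energy come from, then? The saddle point and the minima on both sides were optimised at B3LYP-D3(BJ)/def2-SVP in the gas phase, and every other level you meet today is a single point on those geometries. Two questions are open. How high is the barrier at each level, and what is the reaction energy? And how far does each barrier stand from the one at the geometry's own level?

For the numbers that come now, unless the sentence names something else, read every energy as electronic energy at B3LYP-D3(BJ)/def2-SVP in the gas phase and every barrier as measured from the separated molecules.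

Begin at the geometry's own level. The calculation finds a 15.2 kcal/mol barrier at B3LYP-D3(BJ)/def2-SVP in the gas phase, in electronic energy, above the separated molecules. For the step from left to right you have a -70.8 kcal/mol reaction energy at B3LYP-D3(BJ)/def2-SVP in the gas phase, in electronic energy, between the separate, relaxed molecules of the two sides.

What happens at B3LYP/def2-SVP, the level with the dispersion term taken away? The saddle point comes out with a 22.6 kcal/mol barrier at B3LYP/def2-SVP//B3LYP-D3(BJ)/def2-SVP in the gas phase, in electronic energy, above the separated molecules. Beside that barrier stands a -62.7 kcal/mol reaction energy at B3LYP/def2-SVP//B3LYP-D3(BJ)/def2-SVP in the gas phase, in electronic energy, between the separate, relaxed molecules of the two sides. Now the dispersion term as a number of its own: at B3LYP-D3(BJ)/def2-SVP, in electronic energy, the D3(BJ) dispersion term lowers the barrier, counted from the separated molecules, by 7.4 kcal/mol.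

Next, change the basis set and ask what B3LYP-D3(BJ)/def2-TZVP gives. You get an 18.8 kcal/mol barrier at B3LYP-D3(BJ)/def2-TZVP//B3LYP-D3(BJ)/def2-SVP in the gas phase, in electronic energy, above the separated molecules. The two sides of the step are then separated by a -62.8 kcal/mol reaction energy at B3LYP-D3(BJ)/def2-TZVP//B3LYP-D3(BJ)/def2-SVP in the gas phase, in electronic energy, between the separate, relaxed molecules of the two sides. Going from B3LYP-D3(BJ)/def2-SVP to B3LYP-D3(BJ)/def2-TZVP//B3LYP-D3(BJ)/def2-SVP, in electronic energy in the gas phase, raises the barrier, counted from the separated molecules, by 3.6 kcal/mol.

Now turn to another functional, in two basis sets, and start with M06-2X/6-31G(d). Your saddle point has a 19.0 kcal/mol barrier at M06-2X/6-31G(d)//B3LYP-D3(BJ)/def2-SVP in the gas phase, in electronic energy, above the separated molecules. The step comes with a -76.3 kcal/mol reaction energy at M06-2X/6-31G(d)//B3LYP-D3(BJ)/def2-SVP in the gas phase, in electronic energy, between the separate, relaxed molecules of the two sides. Going from B3LYP-D3(BJ)/def2-SVP to M06-2X/6-31G(d)//B3LYP-D3(BJ)/def2-SVP, in electronic energy in the gas phase, raises the barrier, counted from the separated molecules, by 3.8 kcal/mol.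

And at M06-2X/def2-TZVP? The same saddle point carries a 23.7 kcal/mol barrier at M06-2X/def2-TZVP//B3LYP-D3(BJ)/def2-SVP in the gas phase, in electronic energy, above the separated molecules. Alongside it you find a -67.6 kcal/mol reaction energy at M06-2X/def2-TZVP//B3LYP-D3(BJ)/def2-SVP in the gas phase, in electronic energy, between the separate, relaxed molecules of the two sides. Going from B3LYP-D3(BJ)/def2-SVP to M06-2X/def2-TZVP//B3LYP-D3(BJ)/def2-SVP, in electronic energy in the gas phase, raises the barrier, counted from the separated molecules, by 8.5 kcal/mol.

One level remains, ωB97X-D/6-311+G(d,p). It gives the step a 20.5 kcal/mol barrier at ωB97X-D/6-311+G(d,p)//B3LYP-D3(BJ)/def2-SVP in the gas phase, in electronic energy, above the separated molecules. For the two sides you then have a -73.0 kcal/mol reaction energy at ωB97X-D/6-311+G(d,p)//B3LYP-D3(BJ)/def2-SVP in the gas phase, in electronic energy, between the separate, relaxed molecules of the two sides. Going from B3LYP-D3(BJ)/def2-SVP to ωB97X-D/6-311+G(d,p)//B3LYP-D3(BJ)/def2-SVP, in electronic energy in the gas phase, raises the barrier, counted from the separated molecules, by 5.3 kcal/mol.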